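In the reactant `c1(F)ccc([c:1]c1OC[CH:8]=[CH2:7])-c1c(cc(N2C(O[C@@H](CNC(C)=O)C2)=O)cc1)F`, C1 is the aryl carbon that carries the unpaired electron. One ring neighbour of C1 bears the second, fluorinated aryl ring, which in turn carries the cyclic carbamate and its acetamidomethyl side chain. The other ring neighbour bears the ether oxygen, and the next ring carbon beyond that oxygen bears a fluorine. From the oxygen, a methylene group leads to C8, which is double-bonded to the terminal carbon C7. The product is `[c:1]12[C@@H:8]([CH2:7])COc1c(ccc2-c1ccc(cc1F)N1C(=O)O[C@H](C1)CNC(=O)C)F`. Its new ring holds the oxygen and the methylene group, and a methylene end with the unpaired electron hangs off that ring. Between the two structures C8-C1 forms and C7-C8 turns into a single bond, while no bond breaks. In kind, the step is a closure of a five-membered ring by an aryl radical on an allyl group. Three questions are open. How close are C8 and C1 at the transition state? What has become of the alkene bond there? And what does the step cost in energy? For the new bond, the calculation finds C8-C1 at 2.31 Å in the transition structure and C8-C1 at 1.52 Å at the product end. The alkene bond appears as C7-C8 at 1.32 Å at the start of the path, C7-C8 at 1.35 Å at the transition state and C7-C8 at 1.49 Å at the path's product end. Now the energies: the measure is gas-phase free energy (298 K, 1 atm, Grimme's treatment of low modes), from the starting minimum. The origin of structures and energies is the neural network potential OrbMol v2. The ring closure has a 3.9 kcal/mol barrier. For the step as a whole, the calculation arrives at a reaction energy that comes to -32.0 kcal/mol from the first minimum to the last. The barrier belongs to one initial conformer. The potential approximates ωB97M-V in def2-TZVPD.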